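What actually sits on the reacting atoms in `[CH2:8]=[CH:4][CH2:3][O:9][C:6](=[S:1])C1CC1`? C6 carries a cyclopropyl ring, a doubly bonded S1 and a singly bonded O9. O9 carries a three-carbon allyl chain: C3 is a methylene end joined to O9, C4 bears one hydrogen, and C8 is a methylene end joined to C4 by a double bond. With labels, the step is drawn as `C1CC1[C:6]([O:9][CH2:3][CH:4]=[CH2:8])=[S:1]>>C1CC1[C:6](=[O:9])[S:1][CH2:8][CH:4]=[CH2:3]`. As drawn, from left to right, this step is a concerted [3,3] rearrangement of an O-allylic thiono compound to the S-allylic thiolo compound. Compare the two sides. S1-C8 forms and O9-C3 breaks, C6-O9 rises to a double bond and S1-C6 drops to a single bond, while C3-C4 rises to a double bond and C4-C8 drops to a single bond.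

What could one foresee from this drawing alone? The forecaster reasoned that the step would pass through a single transition state in one stage, with no intermediate. The forecaster argued that a weak carbon-sulfur double bond was being exchanged for a strong carbon-oxygen double bond, so the transition state should come early. At such a point O9-C3 should be only modestly stretched, and S1-C8 should still be long. The forecaster expected O9-C3 to change before S1-C8, since the geometry should require O9-C3 to lengthen before bonding to sulfur developed. The forecaster reasoned that the weak carbon-sulfur double bond would be easily disrupted, which should keep the barrier down.

Take none of that on trust. Throughout, energies are given in electronic energy at B3LYP-D3(BJ)/def2-SVP in the gas phase, unless something else is named, and a barrier is counted from the minimum at the reactant end of the path. Likewise, by bond order is meant the Wiberg bond order in the IAO basis.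

How long are S1-C8 and O9-C3 at the opening point of the stretch? 1% into the stretch of the path in which the bonds change, the electronic energy at B3LYP-D3(BJ)/def2-SVP in the gas phase stands at 20.7 kcal/mol above the minimum at the reactant end of the path; S1-C8 is 2.82 Å long (bond order 0.06), O9-C3 is 1.49 Å long (0.85).

Where does the transition state lie? The transition state lies at 33% of the stretch of the path in which the bonds change. And what is its character, judged by the bonds? The blind forecast that the transition state would be early does not hold: judged by how far the bond changes have come at the transition state, 40% on average (under 40% early, over 60% late), the transition state is central; the per cent of the stretch says where it lies on the way, which is another measure. How do S1-C8 and O9-C3 compare at that saddle point? At the transition state, S1-C8 is less advanced than O9-C3.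

Do O9-C3 and S1-C8 change together, or one after the other? O9-C3 reaches half of its change at 32% of the stretch of the path in which the bonds change, and S1-C8 reaches half of its change at 49% of that stretch. The blind forecast that O9-C3 would change before S1-C8 along the path has the numbers leaning for it: they put O9-C3 ahead, though not by enough on every measure for a firm call. The forecast that the path would run in one stage holds: along the path the bonds change in one stage.

How high is the top of the climb? The calculation gives a barrier of 34.4 kcal/mol in electronic energy above the minimum at the reactant end of the path at ωB97M-V/def2-TZVP//B3LYP-D3(BJ)/def2-SVP in the gas phase. Beside it stands a barrier of 30.1 kcal/mol in electronic energy above the minimum at the reactant end of the path at B3LYP-D3(BJ)/def2-SVP in the gas phase. The blind forecast of 25.0 kcal/mol for the barrier in electronic energy above the minimum at the reactant end of the path at B3LYP-D3(BJ)/def2-SVP in the gas phase was 5.1 kcal/mol too low.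

What is left of O9-C3, and how much of S1-C8 is there, on the product side of the transition state? 96% into the stretch of the path in which the bonds change, the electronic energy at B3LYP-D3(BJ)/def2-SVP in the gas phase stands at 7.6 kcal/mol above the minimum at the reactant end of the path; S1-C8 is 1.99 Å long (bond order 0.88), O9-C3 is 2.51 Å long (0.03). At 96% of that stretch the path is not yet at its end: the energy there lies 17.3 kcal/mol above the minimum at the product end of the path. The calculation closes with a reaction energy in electronic energy between the minima at the two ends of the path at B3LYP-D3(BJ)/def2-SVP in the gas phase that comes to -9.7 kcal/mol. This step's numbers are for its chair transition state.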